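The groups around the reacting atoms can be read off the drawing of the step `COC(OC)[C:6](/[CH:3]=[N:9]/C)=[N+:2]=[N-:4]>>COC(OC)[c:6]1[cH:3][n:9](C)[n:4][n:2]1`. As drawn, from left to right, this step is a ring closure of an alpha-diazoimine to a 1,2,3-triazole. In the reactant, C6 is the diazo carbon: it is joined to N2, which has a formal positive charge, and the terminal nitrogen N4 has a formal negative charge. C6 also bears a dimethoxymethyl group, whose carbon holds two methoxy groups and a hydrogen. The remaining neighbour of C6 is C3, a carbon with one hydrogen and a double bond to N9, and N9 carries a methyl group. N4 and N9 are the two ends that meet, and N9-N4 is the new bond. N9-C3 and C6-N2 drop to single bonds, and C3-C6 gains double-bond character. The product has a new ring of five atoms, C6, C3, N9, N4 and N2, with no formal charges as drawn; in it N9 bears the methyl group, C3 its hydrogen and C6 the dimethoxymethyl group. Counted from the reactant at its lowest located minimum: electronic energies, gas phase, geometries from B3LYP-D3(BJ)/def2-SVP throughout. The barrier of this step: 7.8 kcal/mol at B3LYP-D3(BJ)/def2-SVP; 9.1 kcal/mol at B3LYP-D3(BJ)/def2-TZVP; the move, +1.3 kcal/mol. Of its class 80 steps are computed alike: for them that move has a median of +1.0 kcal/mol, and eight of ten lie between +0.5 kcal/mol and +1.3 kcal/mol: this step lies at the upper edge of that span. The barrier at B3LYP-D3(BJ)/def2-TZVP of a next step computed alike is estimated by its barrier at B3LYP-D3(BJ)/def2-SVP with the class's median added, give or take 0.5 kcal/mol: it held in eight of ten or more of these steps. This step's own two misses: 1.3 kcal/mol with nothing added, 0.3 kcal/mol with the median added (8.8 kcal/mol against 9.1 kcal/mol); the second is within the allowance. This step is one of the 80 steps counted.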